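`CO/[CH:8]=[CH:6]/[CH2:9][CH2:1]/[CH:4]=[CH:5]/C`

Six carbon atoms carry every change in this step: C8, C6, C9, C1, C4 and C5, which at the saddle point form a ring of six atoms in a chair shape. In the reactant `CO/[CH:8]=[CH:6]/[CH2:9][CH2:1]/[CH:4]=[CH:5]/C` these atoms make an open chain. C8 bears the methoxy group and is doubly bonded to C6. C6 is joined to the methylene C9, C9 to the methylene C1, and C1 to C4, which is doubly bonded to the methyl-bearing C5. The two chain ends are C8 and C5, and the C5-C8 bond forms. In the middle of the chain the C1-C9 bond breaks. C4-C1 rises to a double bond and C9-C6 rises to a double bond, while C5-C4 drops to a single bond and C6-C8 drops to a single bond. The product `CO[C@H:8]([C@@H:5](C)[CH:4]=[CH2:1])[CH:6]=[CH2:9]` therefore has two vinyl groups and two adjacent stereocentres, C8 with its methoxy group and C5 with its methyl group.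

How high does the saddle point of this rearrangement lie above the reactant? How does that number differ when other levels are applied as single points to the same optimised structures? And does the product lie above or below the reactant? The convention comes first: barriers are counted from the reactant at its lowest located minimum; unless something else is named they are given in electronic energy, in the gas phase, at B3LYP-D3(BJ)/def2-SVP.

For the climb, with the saddle point and the minima on both sides kept as optimised at B3LYP-D3(BJ)/def2-SVP, the barrier in electronic energy above the reactant at its lowest located minimum in the gas phase comes to 36.2 kcal/mol at B3LYP-D3(BJ)/def2-SVP, 40.5 kcal/mol at B3LYP/6-31G(d), 40.8 kcal/mol at B3LYP/def2-SVP, 39.9 kcal/mol at M06-2X/6-31G(d), 42.8 kcal/mol at ωB97M-V/def2-SVP and 43.3 kcal/mol at ωB97X-D/def2-SVP.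

The balance between the two sides is a separate matter. The geometry's own level yields a 6.3 kcal/mol reaction energy in electronic energy between the separate, relaxed molecules of the two sides at B3LYP-D3(BJ)/def2-SVP in the gas phase. A single point gives a 7.8 kcal/mol reaction energy in electronic energy between the separate, relaxed molecules of the two sides at B3LYP/6-31G(d)//B3LYP-D3(BJ)/def2-SVP in the gas phase. Next stands an 8.2 kcal/mol reaction energy in electronic energy between the separate, relaxed molecules of the two sides at B3LYP/def2-SVP//B3LYP-D3(BJ)/def2-SVP in the gas phase. Another single point returns a 5.1 kcal/mol reaction energy in electronic energy between the separate, relaxed molecules of the two sides at M06-2X/6-31G(d)//B3LYP-D3(BJ)/def2-SVP in the gas phase. Then comes a 5.0 kcal/mol reaction energy in electronic energy between the separate, relaxed molecules of the two sides at ωB97M-V/def2-SVP//B3LYP-D3(BJ)/def2-SVP in the gas phase. The series closes with a 6.5 kcal/mol reaction energy in electronic energy between the separate, relaxed molecules of the two sides at ωB97X-D/def2-SVP//B3LYP-D3(BJ)/def2-SVP in the gas phase.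

The shifts of the barrier against the geometry's own level come in the same order. In electronic energy in the gas phase, the change from B3LYP-D3(BJ)/def2-SVP to B3LYP/6-31G(d)//B3LYP-D3(BJ)/def2-SVP raises the barrier, counted from the reactant at its lowest located minimum, by 4.4 kcal/mol. In electronic energy in the gas phase, the change from B3LYP-D3(BJ)/def2-SVP to B3LYP/def2-SVP//B3LYP-D3(BJ)/def2-SVP raises the barrier, counted from the reactant at its lowest located minimum, by 4.6 kcal/mol. In electronic energy in the gas phase, the change from B3LYP-D3(BJ)/def2-SVP to M06-2X/6-31G(d)//B3LYP-D3(BJ)/def2-SVP raises the barrier, counted from the reactant at its lowest located minimum, by 3.7 kcal/mol. In electronic energy in the gas phase, the change from B3LYP-D3(BJ)/def2-SVP to ωB97M-V/def2-SVP//B3LYP-D3(BJ)/def2-SVP raises the barrier, counted from the reactant at its lowest located minimum, by 6.6 kcal/mol. In electronic energy in the gas phase, the change from B3LYP-D3(BJ)/def2-SVP to ωB97X-D/def2-SVP//B3LYP-D3(BJ)/def2-SVP raises the barrier, counted from the reactant at its lowest located minimum, by 7.1 kcal/mol.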